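`C[Si:5](C)(C)[CH2:2][C:3](C1CC1)=[O:4]>>C[Si:5](C)(C)[O:4][C:3](C1CC1)=[CH2:2]`

`C[Si:5](C)(C)[CH2:2][C:3](c1ccccc1)=[O:4]>>C[Si:5](C)(C)[O:4][C:3](c1ccccc1)=[CH2:2]`

One class holds both reactions shown: taken from left to right as drawn, either one is a 1,3-shift of a silyl group from carbon to oxygen.

A single group separates the two reactions: the cyclopropyl member carries a three-membered carbon ring on C3, and the phenyl member carries a phenyl ring at that position. On the left-hand side of each reaction stands a ketone, in which C3 is doubly bonded to O4 and singly bonded to C2, a methylene carbon that bears the trimethylsilyl group through Si5. On the right-hand side stands a silyl enol ether, in which C2 is a terminal methylene carbon and Si5 is attached to O4. In both members the right-hand side has a new Si5-O4 bond, and the Si5-C2 bond of the left-hand side is gone. C2-C3 rises to a double bond, and C3-O4 drops to a single bond. The changed group is bonded to C3 on both sides, so it stands on an atom whose bonds change, with C2 and O4 as the neighbouring atoms. Si5 lies further off from the group on each side, separated from C3 by C2 on the left-hand side and by O4 on the right-hand side.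

Lower means more negative or less positive, and a lower member is named only where the two differ by more than 1.0 kcal/mol; the four reaction energies are electronic energies, computed for the gas phase; the structures of reactants and products were optimised once, at B3LYP-D3(BJ)/def2-SVP, and both levels use them; either member's reaction energy is a difference between the reactant and the product, each at its lowest located minimum: right-hand side less left-hand side.

The reaction energies at M06-2X/def2-TZVP are -9.9 kcal/mol (the cyclopropyl member) and -11.8 kcal/mol (the phenyl member), so that the phenyl member lies 1.9 kcal/mol lower.

At ωB97M-V/def2-TZVP, -7.4 kcal/mol is computed as the reaction energy of the cyclopropyl member, -8.9 kcal/mol as that of the phenyl member; the difference comes to 1.5 kcal/mol, and the lower value belongs to the phenyl member.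

The difference, the phenyl member's reaction energy less the cyclopropyl member's, is itself a reaction energy: that of a formal exchange, the phenyl member's reaction run forwards and the cyclopropyl member's run backwards.

On going from M06-2X/def2-TZVP to ωB97M-V/def2-TZVP the reaction energy of the cyclopropyl member shifts by +2.5 kcal/mol, the one of the phenyl member by +2.9 kcal/mol: the difference goes from -1.9 kcal/mol to -1.5 kcal/mol, a change of 0.4 kcal/mol.

Within the class (196 counted pairs from 185 reactions), signs aside, the median is 3.0 kcal/mol for a reaction energy's shift and 0.3 kcal/mol for a difference's change, and 0.6 kcal/mol bounds the change in eight pairs out of ten; a lower member is named at M06-2X/def2-TZVP in 144 pairs; at ωB97M-V/def2-TZVP that member stays lower in 134, gives way in none, and the call is too close in 10; this pair is part of that count.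

Given a further pair from this class, the difference at M06-2X/def2-TZVP serves as the estimate at ωB97M-V/def2-TZVP, to within 0.6 kcal/mol eight times out of ten; of the 144 ranked pairs the ranking survives in 134; single reaction energies are shifted at least twice as much, 3.0 kcal/mol against 0.3 kcal/mol in the median; the 0.6 kcal/mol reflects how the differences scatter, not how accurate either level is.

The rule, applied to this pair, misses by 0.4 kcal/mol, within the 0.6 kcal/mol allowed; the ranking is the same both times: the phenyl member lies lower at M06-2X/def2-TZVP and at ωB97M-V/def2-TZVP.

How often such an estimate holds was counted on some computed cases of the class; for further cases it may hold less often.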